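Student: When `C[C:7](/[CH:6]=[N:4]/c1cccc(C#N)c1)=[N+:3]=[N-:1]>>C[c:7]1[cH:6][n:4](-c2cccc(C#N)c2)[n:1][n:3]1` runs from left to right, which bond changes, how high is the barrier, and what does the transition state look like?

Tutor: The forecaster thought that the lone pair on the imine nitrogen N4 would attack the terminal diazo nitrogen N1. Let us check that thought against what is drawn. C7 carries the methyl group and the diazo unit, with N3 bonded to C7 and N1 at the far end. C6 is the neighbouring carbon with its one hydrogen, and it is double-bonded to N4. N4 carries the aryl ring, and the cyano group stands meta on that ring. The product is a five-membered ring. N4-N1 is the one new bond, and nothing breaks. The step drawn here, read from left to right, is a ring closure of an alpha-diazoimine to a 1,2,3-triazole.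

The forecaster reasoned that the two ends of the open chain would already lie near each other. It reasoned that the electrons along the chain would reorganize into the ring during the closure. The methyl group was thought to have only a small effect. The forecaster argued that the cyano group should draw electron density from N4 and make the barrier a little larger than for an alkyl-substituted imine. The forecaster reasoned that a ring product much more stable than the open reactant should make the transition state early. The forecaster pictured N4-N1 as still long at that point, and it guessed a figure for that distance and a figure for the barrier.

Now we can go to the calculation, one question at a time, starting with the height of the climb. Barriers are counted from the minimum at the reactant end of the path; unless something else is named they are given in electronic energy, in the gas phase, at ωB97M-V/def2-TZVP//B3LYP-D3(BJ)/def2-SVP. For this closure the calculation arrives at a barrier in electronic energy above the minimum at the reactant end of the path at ωB97M-V/def2-TZVP//B3LYP-D3(BJ)/def2-SVP in the gas phase that comes to 9.2 kcal/mol. The blind forecast of 13.0 kcal/mol for the barrier in electronic energy above the minimum at the reactant end of the path at ωB97M-V/def2-TZVP//B3LYP-D3(BJ)/def2-SVP in the gas phase was 3.8 kcal/mol too high. For the whole step it has a reaction energy in electronic energy between the minima at the two ends of the path at ωB97M-V/def2-TZVP//B3LYP-D3(BJ)/def2-SVP in the gas phase that comes to -24.1 kcal/mol. The path has a single stage.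

Next, look at the geometry of the new bond. The optimised structure at the saddle point has N4-N1 measuring 2.27 Å at the transition state. The forecast of 2.10 Å for N4-N1 was 0.17 Å too short. At the far end of the path stands N4-N1 measuring 1.35 Å at the product end of the path.

To see how the electrons are shared out, we need two further measures, and charges are IAO charges and bond orders are Wiberg bond orders in the IAO basis, at B3LYP-D3(BJ)/def2-SVP. For the imine nitrogen, the calculation places -0.31 e on N4 at the reactant end of the path and -0.27 e on N4 at the transition state. For the terminal nitrogen it places -0.07 e on N1 at the reactant end of the path and -0.03 e on N1 at the transition state.

Last come the bonds of the chain at the saddle point. The new link shows an N4-N1 bond order of 0.31. The three neighbouring bonds show a C6-C7 bond order of 1.25, an N4-C6 bond order of 1.61 and an N3-N1 bond order of 2.23. N4-N1 has covered 21% of the way to its product bond order. The blind forecast that the transition state would be early holds: the transition state is early.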